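Which groups sit on or next to the reacting atoms? In the alkyne `c1cc(C[C:1]#[CH:9])co1`, C9 is the terminal carbon and carries one hydrogen, while C1 carries a methylene group that leads to a furan ring. In the sulfenic acid `C[S:8][OH:7]`, a methyl group sits on S8 and H7 sits on O7.

What stands on the other side? One molecule stands there, `C[S@:8](/[CH:9]=[CH:1]/Cc1ccoc1)=[O:7]`.

As drawn, from left to right, this step is a syn addition of a sulfenic acid to an alkyne over five centres, giving the vinyl sulfoxide.

Which bonds are new, and which is gone? The product side has two new bonds. C1-H7 forms at the carbon with the methylene group, and C9-S8 forms at the terminal carbon. O7-H7 breaks, and this is the one bond lost between drawn atoms.

What becomes of the bonds between atoms that stay joined? C1-C9 is drawn triple in the alkyne and double in the product. The sulfur-oxygen bond is drawn single in the acid and double in the product.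

How is the product drawn at its new double bond and at sulfur? Across C1-C9, S8 stands trans to the methylene carbon and cis to H7. S8 is drawn with a defined configuration, and it bears the methyl group, O7 and C9.

Everything here is at B3LYP-D3(BJ)/def2-SVP in the gas phase, the geometries and harmonic frequencies too; throughout this class two molecules become one; the two reaction energies told here are taken between the separate, relaxed molecules of the two sides, as the product side's energy less the reactant side's.

This step's reaction energy is -27.7 kcal/mol in electronic energy and -24.8 kcal/mol with zero-point energy: a correction of +2.9 kcal/mol.

Zero-point energy is what vibrations hold even at absolute zero; where two molecules join, part of their translation and rotation turns into new vibrations, which add to the product side's zero-point energy.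

Over 22,029 computed steps of every class in which two molecules become one (up to 28 non-hydrogen atoms), the median correction is +4.5 kcal/mol, four in five from +3.4 kcal/mol to +5.6 kcal/mol; so a step of no known class is estimated by its electronic reaction energy plus 4.5 kcal/mol, with 1.1 kcal/mol as the margin. That margin comes from the classes counted, most of them cycloadditions, and holds less often outside them.

In this one class 289 steps are counted: median correction +2.9 kcal/mol, four fifths of them between +2.7 kcal/mol and +3.1 kcal/mol; this step lies inside that range.

The finer rule puts the reaction energy with zero-point energy of a further step of the class at its electronic reaction energy plus 2.9 kcal/mol, margin 0.2 kcal/mol, that range's farthest reach from its median; neither margin says how accurate a reaction energy is at this level: each measures the spread of the correction.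

On this step the coarser rule gives -23.2 kcal/mol against -24.8 kcal/mol computed: 1.6 kcal/mol apart, outside the coarser rule's margin of 1.1 kcal/mol.

With the class's median, -27.7 kcal/mol plus 2.9 kcal/mol, the estimate for this step, -24.8 kcal/mol, meets the computed value to the tenth; on this step the class's rule is the closer of the two.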